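`CC(C)(C)Oc1cccc[c:2]1-[c:3]1[n:1][o:6][c:8](=O)[o:5]1`

How high is the barrier of this step, and which number should I quote for it?

Start with what is drawn. A five-membered ring of C3, N1, O6, C8 and O5 is attached through C3 to C2 of an aryl ring. C8 also carries a doubly bonded oxygen, and a tert-butoxy group sits on the ring carbon next to C2. Written out, the step is `CC(C)(C)Oc1cccc[c:2]1-[c:3]1[n:1][o:6][c:8](=O)[o:5]1>>CC(C)(C)Oc1cccc[c:2]1[N:1]=[C:3]=[O:5].O=[C:8]=[O:6]`. As drawn, from left to right, this step is a loss of carbon dioxide from a dioxazolone to an isocyanate (the Lossen type). C2-N1 forms, while C2-C3, N1-O6 and C8-O5 break, and O6 leaves with C8 as carbon dioxide.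

Now think as someone who has only these structures. The forecaster reasoned that breaking N1-O6 would govern the barrier, with partial help from the migrating aryl carbon and the departing carbon dioxide. It reasoned that the tert-butoxy group would help C2 migrate toward nitrogen. It thought the twisted aryl ring would slightly destabilize the reactant. The forecaster argued that weak ring single bonds would give way to the strong double bonds of carbon dioxide and the isocyanate. A strongly downhill reaction should be the result.

One saddle point can carry several barrier numbers, so each choice needs naming. Energies are given in electronic energy at ωB97M-V/def2-TZVP//B3LYP-D3(BJ)/def2-SVP in the gas phase, unless something else is named, and a barrier is counted from the reactant at its lowest located minimum. On that footing, the step has a barrier of 41.9 kcal/mol in electronic energy above the reactant at its lowest located minimum at ωB97M-V/def2-TZVP//B3LYP-D3(BJ)/def2-SVP in the gas phase. The blind forecast of 37.0 kcal/mol for the barrier in electronic energy above the reactant at its lowest located minimum at ωB97M-V/def2-TZVP//B3LYP-D3(BJ)/def2-SVP in the gas phase came out 4.9 kcal/mol too low.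

The count can also start elsewhere. Begin at the minimum at the reactant end of the path, and the calculation arrives at a barrier of 41.6 kcal/mol in electronic energy above the minimum at the reactant end of the path at ωB97M-V/def2-TZVP//B3LYP-D3(BJ)/def2-SVP in the gas phase.

Next comes the level of theory. Keeping the structures of the saddle point and of the minima on both sides as B3LYP-D3(BJ)/def2-SVP gave them, the barrier in electronic energy above the reactant at its lowest located minimum in the gas phase is 38.0 kcal/mol at B3LYP-D3(BJ)/def2-SVP, 37.9 kcal/mol at B3LYP/6-31G(d), 42.7 kcal/mol at ωB97X-D/def2-TZVP and 41.9 kcal/mol at ωB97M-V/def2-TZVP. Taken one at a time, in electronic energy in the gas phase, the change from B3LYP-D3(BJ)/def2-SVP to ωB97X-D/def2-TZVP//B3LYP-D3(BJ)/def2-SVP raises the barrier, counted from the reactant at its lowest located minimum, by 4.7 kcal/mol, and in electronic energy in the gas phase, the change from B3LYP-D3(BJ)/def2-SVP to B3LYP/6-31G(d)//B3LYP-D3(BJ)/def2-SVP moves the barrier, counted from the reactant at its lowest located minimum, by 0.1 kcal/mol, which counts as about the same.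

Continuum solvent comes last. Going from the gas phase to a conductor-like polarizable continuum model of acetonitrile at B3LYP-D3(BJ)/def2-SVP, in electronic energy, moves the barrier, counted from the reactant at its lowest located minimum, by 0.4 kcal/mol, which counts as about the same, and going from the gas phase to the SMD (solvation model based on density) continuum model of acetonitrile at B3LYP-D3(BJ)/def2-SVP, in electronic energy, moves the barrier, counted from the reactant at its lowest located minimum, by 0.2 kcal/mol, which counts as about the same. A second pair comes next. Going from the gas phase to a conductor-like polarizable continuum model of toluene at B3LYP-D3(BJ)/def2-SVP, in electronic energy, moves the barrier, counted from the reactant at its lowest located minimum, by 0.1 kcal/mol, which counts as about the same, and going from the gas phase to the SMD (solvation model based on density) continuum model of toluene at B3LYP-D3(BJ)/def2-SVP, in electronic energy, moves the barrier, counted from the reactant at its lowest located minimum, by 0.4 kcal/mol, which counts as about the same.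

That leaves the destination of the step. The path ends with a reaction energy of -46.8 kcal/mol in electronic energy between the minima at the two ends of the path at ωB97M-V/def2-TZVP//B3LYP-D3(BJ)/def2-SVP in the gas phase. The geometry's own calculation has a reaction energy of -52.0 kcal/mol in electronic energy between the minima at the two ends of the path at B3LYP-D3(BJ)/def2-SVP in the gas phase. The free products show a reaction energy of -41.9 kcal/mol in electronic energy between the separate, relaxed molecules of the two sides at ωB97M-V/def2-TZVP//B3LYP-D3(BJ)/def2-SVP in the gas phase. The blind forecast of -65.0 kcal/mol for the reaction energy in electronic energy between the separate, relaxed molecules of the two sides at ωB97M-V/def2-TZVP//B3LYP-D3(BJ)/def2-SVP in the gas phase came out 23.1 kcal/mol too low.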